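Before any energy, what do the structures themselves settle? The ethyl member is drawn as `CC/[CH:6]=[N+:10](/C)[CH2-:7].C/[CH:2]=[CH:8]/C(F)(F)F>>CC[C@@H:6]1[N:10](C)[CH2:7][C@H:2](C)[C@H:8]1C(F)(F)F`. The acetyl member pairs the dipole `[CH2-:7]/[N+:10](C)=[CH:6]\[C:4](C)=[O:5]` with that alkene, `C/[CH:2]=[CH:8]/C(F)(F)F`. In both, N10 carries a methyl group and stands between C6 and C7, and C7 is a methylene end. On the alkene, C8 bears the trifluoromethyl group and C2 a methyl group. Two bonds form, C6-C8 and C7-C2, and a five-membered ring closes. The one change sits directly on C6, an atom that gains a bond: an ethyl group in one member, an acetyl group in the other.

What should an acetyl group on C6 do? The forecaster reasoned that the acetyl group would spread the negative charge onto oxygen and leave the dipole a poorer donor toward the alkene. It expected a flatter, more rigid dipole to need more reorganisation in reaching the ring. An ethyl group should leave the dipole unstabilised and much more reactive. The forecaster expected the ethyl member to have the lower barrier, and it guessed a size for the gap.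

The setting, unless another is named: electronic energy, ωB97M-V/def2-TZVP//B3LYP-D3(BJ)/def2-SVP, the gas phase, with a barrier measured from the separated molecules. As to the order of the two members, the blind forecast that the ethyl member would have the lower barrier holds: the barrier in electronic energy above the separated molecules at ωB97M-V/def2-TZVP//B3LYP-D3(BJ)/def2-SVP in the gas phase for the ethyl member, -2.4 kcal/mol, is lower than that for the acetyl member, 1.9 kcal/mol. The barrier in electronic energy above the separated molecules at ωB97M-V/def2-TZVP//B3LYP-D3(BJ)/def2-SVP in the gas phase of the ethyl member lies 4.3 kcal/mol below that of the acetyl member. The blind forecast of 5.0 kcal/mol for the gap by which the ethyl member would lie below the other, both barriers taken in electronic energy above the separated molecules at ωB97M-V/def2-TZVP//B3LYP-D3(BJ)/def2-SVP in the gas phase, came out 0.7 kcal/mol too large, which counts as a hit. And with the method that built the geometries? The barrier in electronic energy above the separated molecules at B3LYP-D3(BJ)/def2-SVP in the gas phase for the acetyl member, -3.5 kcal/mol, is higher than that for the ethyl member, -6.8 kcal/mol.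

Two barriers alone leave the transition states unseen, and those have to be looked at next. The calculation has both exo, with the carbonyl group of the acetyl member s-cis. Endo and exo go by the alkene's methyl group here, and not by its trifluoromethyl group. Bond orders are Wiberg bond orders in the IAO basis and charges are IAO charges, at B3LYP-D3(BJ)/def2-SVP. C6 carries the changed group. The bonds to ask about are C6-C8 and C7-C2: how far has each come? The mean share of their change in bond order that the two forming bonds have made at the transition state of the acetyl member, 28%, is larger than that at the transition state of the ethyl member, 18%. The transition state is early in both members. For the ethyl member the two bonds can be set against each other: at the transition state of the ethyl member, C7-C2 and C6-C8 are about equally far along. How evenly do the forming bonds change in each member? The synchronicity at the transition state of the acetyl member, 0.76, is smaller than that at the transition state of the ethyl member, 0.88. And where does the step end? The reaction energy in electronic energy between the separate, relaxed molecules of the two sides at ωB97M-V/def2-TZVP//B3LYP-D3(BJ)/def2-SVP in the gas phase for the acetyl member, -57.0 kcal/mol, is higher than that for the ethyl member, -75.0 kcal/mol.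

Now the charges on the four reacting carbons, beginning at the atom with the changed group. The charge on C6 at the transition state of the acetyl member, -0.17 e, is more negative than that at the transition state of the ethyl member, -0.12 e. On the alkene side, the charge on C8 at the transition state of the ethyl member, -0.26 e, is more negative than that at the transition state of the acetyl member, -0.23 e, and the charge on C2 at the transition state of the acetyl member, -0.12 e, and that at the transition state of the ethyl member, -0.12 e, are about the same. That leaves the methylene end of the dipole: the charge on C7 at the transition state of the acetyl member, -0.22 e, is more positive than that at the transition state of the ethyl member, -0.33 e. Does the charge on C7 at the transition state go along with the barrier here?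

In this pair the lower barrier in electronic energy above the separated molecules at ωB97M-V/def2-TZVP//B3LYP-D3(BJ)/def2-SVP in the gas phase goes with the more negative charge on C7 at the transition state.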